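`CCC(C)(C)[C:7]#[CH:1].Cl[B:9](Cl)[Cl:3]`

Which of C7-B9, C1-Cl3 and B9-Cl3 have to be made, and which broken, in `CCC(C)(C)[C:7]#[CH:1].Cl[B:9](Cl)[Cl:3]>>CCC(C)(C)/[C:7](=[CH:1]/[Cl:3])[B:9](Cl)Cl`?

The step drawn here, read from left to right, is a haloboration of an alkyne, boron and the halogen adding to one side over four centres.

C7-B9 and C1-Cl3 form, and B9-Cl3 breaks. Cl3 passes from B9 to C1, and B9 becomes attached to C7. C7-C1 is a triple bond on the left of the arrow and a double bond on the right.

What are the two molecules? One is a terminal alkyne: C1 carries one hydrogen, and C7 is joined to a carbon bearing two methyl groups and an ethyl group. The other is boron trichloride, with B9 holding three chlorine atoms, Cl3 among them.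

What stands at each reacting atom in the product? C7 carries B9 and the alkyl carbon, C1 carries Cl3 and its hydrogen, and B9 carries two chlorine atoms beside C7. Across the drawn double bond, B9 and Cl3 stand cis to each other, with the alkyl carbon trans to Cl3.

Every barrier here is an electronic energy at B3LYP-D3(BJ)/def2-SVP; the structures are the gas-phase ones throughout, and a solvent model is laid on them in single-point calculations; the zero of every barrier is the separated molecules.

This step has a barrier of 13.0 kcal/mol in the gas phase and one of 11.2 kcal/mol in a conductor-like polarizable continuum model of toluene: the change of medium shifts the barrier by -1.8 kcal/mol.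

Across the 87 steps counted in this class, the median shift of the barrier is -1.9 kcal/mol; eight of ten lie between -3.0 kcal/mol and -0.9 kcal/mol; this step, itself counted, lies within that span.

As for a further step of this class, the barrier in the gas phase less 1.9 kcal/mol serves as the estimate of the one in the conductor-like model of toluene; the margin on that is 1.1 kcal/mol (so far does the span reach from its median); that margin is on the change of medium alone; with 1.1 kcal/mol of margin on 1.9 kcal/mol, eight cases of ten share the sign of the shift, while its size runs from -3.0 kcal/mol to -0.9 kcal/mol: which way is settled, how far is not.

Carried out on this step, the rule gives 13.0 kcal/mol less 1.9 kcal/mol, that is 11.1 kcal/mol; in the conductor-like model of toluene the calculation finds 11.2 kcal/mol, so that 0.1 kcal/mol lies between the two, inside the margin; without the 1.9 kcal/mol of the rule the gap is 1.8 kcal/mol.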